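The question is how high the barrier of the step `CO[c:1]1[cH:8][cH:4]o[cH:7]1.Fc1ccc(C[CH:9]=[O:5])cc1>>CO[C:1]1=[CH:8][C@H:4]2O[C@@H:7]1[O:5][C@H:9]2Cc1ccc(F)cc1` stands, how long its forming bonds are at the transition state and what that transition state looks like. The forecaster reasoned that the methoxy group on C1 would make the five-membered ring electron-rich and that the aldehyde would be the electron-poor side. The step drawn here, read from left to right, is a hetero-Diels-Alder reaction of a diene with a heterodienophile. Partner A is `CO[c:1]1[cH:8][cH:4]o[cH:7]1`, which bears C1, C4, C7 and C8, and partner B is `[O:5]=[CH:9]Cc1ccc(F)cc1`, which bears O5 and C9.

The drawing shows that two bonds form: C4-C9 joins a ring carbon to the carbonyl carbon, and C7-O5 joins the other carbon beside the ring oxygen to the carbonyl oxygen. C9-O5, C4-C8 and C1-C7 drop to single bonds and C8-C1 rises to a double bond. The product is bicyclic, with C7 bonded to two oxygens.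

The forecaster reasoned that C4 would act as the nucleophile toward the electrophilic carbon C9, so C4-C9 should be the tight contact at the transition state. It reasoned that O5 would close on C7 only once positive charge had built up there, so C7-O5 should remain far wider. The forecaster argued that partner A would give up its ring system reluctantly and that partner B should react weakly as an aliphatic aldehyde. It reasoned that the methoxy group should ease the climb against those two obstacles. From these effects the forecaster guessed a single figure for the barrier. The forecaster concluded that the transition state should be central overall, because the ring should by then have lost much of its character. The carbon-carbon contact should be well developed at that point, while the carbon-oxygen contact should have barely begun.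

The saddle point has C4-C9 measuring 1.82 Å at the transition state, and the forecast of 2.05 Å for C4-C9 came out 0.23 Å too long. The same structure has C7-O5 measuring 2.05 Å. The forecast of 2.60 Å for C7-O5 came out 0.55 Å too long. The path closes with C4-C9 measuring 1.57 Å at the product end of the path and C7-O5 measuring 1.45 Å.

For the bonding, the charges are IAO charges and the bond orders are of Wiberg's kind, in the IAO basis, at B3LYP-D3(BJ)/def2-SVP. The new contacts carry a bond order of 0.63 for C4-C9 at the transition state and a bond order of 0.35 for C7-O5. The ring bonds stand at a bond order of 1.50 for C8-C1, a bond order of 1.19 for C4-C8 and a bond order of 1.20 for C1-C7. The carbonyl bond stands at a bond order of 1.32 for C9-O5. How far have the forming bonds come? C4-C9 has covered 67% of the way to its product bond order, and C7-O5 has covered 38% of the way to its product bond order. On average the two forming bonds stand at 52% of their change in bond order. The blind forecast that the transition state would be central holds: the transition state is central.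

Turning to the energies of the calculation, unless something else is named, barriers are counted from the separated molecules and given in electronic energy, in the gas phase, at ωB97M-V/def2-TZVP//B3LYP-D3(BJ)/def2-SVP. Between the frontier orbitals, the gap from the HOMO of partner A to the LUMO of partner B at B3LYP-D3(BJ)/def2-SVP, 5.0 eV, is smaller than the gap from the HOMO of partner B to the LUMO of partner A at B3LYP-D3(BJ)/def2-SVP, 7.1 eV. What does it cost to bring the two molecules into this geometry? The electronic distortion energy of partner B at B3LYP-D3(BJ)/def2-SVP in the gas phase, 22.9 kcal/mol, is smaller than that of partner A, 30.6 kcal/mol. The 30.6 kcal/mol of electronic energy to distort partner A, the 22.9 kcal/mol of electronic energy to distort partner B and the electronic interaction energy of -33.9 kcal/mol between them add up to the barrier of 19.6 kcal/mol in electronic energy above the separated molecules at B3LYP-D3(BJ)/def2-SVP in the gas phase. Across the whole step there is a reaction energy of -5.1 kcal/mol between the separate, relaxed molecules of the two sides, in electronic energy at ωB97M-V/def2-TZVP//B3LYP-D3(BJ)/def2-SVP in the gas phase. The climb itself comes to a barrier of 23.3 kcal/mol above the separated molecules, in electronic energy at ωB97M-V/def2-TZVP//B3LYP-D3(BJ)/def2-SVP in the gas phase. The blind forecast of 23.0 kcal/mol for the barrier in electronic energy above the separated molecules at ωB97M-V/def2-TZVP//B3LYP-D3(BJ)/def2-SVP in the gas phase came out 0.3 kcal/mol too low, which counts as a hit.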